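A: In `CO[C:3](/[CH:5]=[CH:6]\[CH:2]=[CH2:8])=[CH2:9]>>CO[C:3]1=[CH:5][CH:6]=[CH:2][CH2:8][CH2:9]1` the bond to be made is C8-C9, joining the two methylene ends of the chain, and no bond breaks.

B: Then what becomes of the three double bonds of the reactant?

A: Each of them gives way. C3-C9 drops to a single bond, C5-C6 drops to a single bond, and C2-C8 drops to a single bond.

B: That leaves C3, C5, C6 and C2 short of bonds.

A: The two links drawn as single in the chain take that up: C3-C5 rises to a double bond, and C2-C6 rises to a double bond.

B: So the count runs from three double bonds to two, with one new single bond.

A: Yes, and six bonds change in this step. The ring of `CO[C:3]1=[CH:5][CH:6]=[CH:2][CH2:8][CH2:9]1` holds six carbons, in the sequence C3, C5, C6, C2, C8, C9, and C8-C9 closes it.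

B: Where does the methoxy group stand on each side?

A: On C3 in both. In `[CH2:8]=[CH:2]/[CH:6]=[CH:5]\[C:3](=[CH2:9])OC` C3 is the inner carbon of the double bond to C9; in the product C3 is one end of the ring double bond to C5, and C9 beside it has become a saturated ring carbon.

B: And the oxygen takes part in none of these changes?

A: None of the six bonds touches the oxygen, and both structures are neutral as drawn.

B: What about the middle of the chain?

A: As drawn, C3 and C2 stand cis on the C5-C6 double bond, and in the product those two carbons are members of one ring.

B: Then how high is this step?

A: Each number in a solvent rests on single points at the gas-phase geometries, in electronic energy at B3LYP-D3(BJ)/def2-SVP, and is set against the gas phase; the barrier is counted from the minimum at the reactant end of the path; up to 0.5 kcal/mol counts as about the same.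

B: And the closure at C8-C9?

A: The calculation assigns it a barrier of 18.5 kcal/mol in the gas phase.

B: With the conductor-like model, acetonitrile lowers the barrier by 0.2 kcal/mol; toluene lowers it by 0.1 kcal/mol: both count as about the same as in the gas phase.

A: With SMD, acetonitrile lowers the barrier by 0.9 kcal/mol; toluene lowers it by 0.6 kcal/mol.

B: The two continuum models part most for acetonitrile: SMD gives a barrier 0.7 kcal/mol lower than the conductor-like model.

A: Charges are IAO charges.

B: The labelled atoms are C2, C3, C5, C6, C8 and C9, the six carbons of the chain as drawn, with the methoxy oxygen outside them; at these atoms C8-C9 forms, C3-C9, C5-C6 and C2-C8 each drop to a single bond, and C3-C5 and C2-C6 each rise to a double bond.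

A: At the transition state the labelled atoms bear about as much charge, signs aside, as at the reactant end of the path.

B: Of every 100 steps computed alike whose labelled atoms bear about as much charge, signs aside, at the transition state, acetonitrile in the conductor-like model lowers the barrier in 51, leaves it about the same in 33 and raises it in 16: this step is one of the 33 with about the same barrier; in SMD acetonitrile lowers this step's barrier.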